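`c1ccc([CH:9]=[N+:6]=[N-:7])cc1.FC(F)(F)[C:5]#[CH:8]>>FC(F)(F)[C:5]1=[CH:8][C@@H:9](c2ccccc2)[N:6]=[N:7]1`

`CC(=O)[CH:9]=[N+:6]=[N-:7].FC(F)(F)[C:5]#[CH:8]>>CC(=O)[C@@H:9]1[N:6]=[N:7][C:5](C(F)(F)F)=[CH:8]1`

Each of the two reactions drawn here, read from left to right, is a 1,3-dipolar cycloaddition of a diazo compound to an alkyne.

The single change between the two structures is the group on C9: the phenyl member carries a phenyl ring there, and the acetyl member carries an acetyl group, bonded through its carbonyl carbon. Everything else in the drawings is shared. Each diazo compound has the chain C9, N6, N7, with one hydrogen and the varied group on C9, a formal positive charge on N6 and a formal negative charge on N7. The partner in both members is a terminal alkyne: C8 bears a hydrogen, and C5 bears a trifluoromethyl group.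

Two new bonds form in each member. C9-C8 joins the carbon end of the diazo chain to the alkyne carbon with the hydrogen, and N7-C5 joins the nitrogen end to the alkyne carbon with the trifluoromethyl group. No bond breaks outright. C9-N6 drops to a single bond, and the triple bond C8-C5 drops to a double bond. The varied group sits directly on C9, one of the two carbons of the new bond C9-C8.

Each product is a neutral five-membered ring, read round as C5, C8, C9, N6, N7, with its two nitrogens side by side. C9 is now a ring carbon with four single bonds, to C8, N6, a hydrogen and the varied group, and it is a stereocentre. C5 keeps the trifluoromethyl group, and C8 keeps its hydrogen.

Every barrier below is computed at B3LYP-D3(BJ)/def2-SVP in the gas phase; both members' barriers are counted from the separated molecules; at 1.0 kcal/mol or less a gap counts as too close to call; one set of geometries, from B3LYP-D3(BJ)/def2-SVP, serves both kinds of energy, and the harmonic frequencies come from there too; for the free energies every molecule counts as an ideal gas at 1 atm and 298.15 K; from two separated molecules a barrier in free energy also counts the free motion that is lost when the two move as one at the saddle point, which the electronic energy leaves out.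

In electronic energy, the phenyl member has a barrier of 8.4 kcal/mol and the acetyl member one of 11.0 kcal/mol; the gap is 2.6 kcal/mol, and the lower barrier is the phenyl member's.

For the phenyl member the barrier in free energy is 20.6 kcal/mol, for the acetyl member it is 23.4 kcal/mol: the two lie 2.8 kcal/mol apart, and the phenyl member has the lower barrier.

From electronic energy to free energy the phenyl member's barrier moves by +12.2 kcal/mol and the acetyl member's by +12.4 kcal/mol; taken as the acetyl member's barrier less the phenyl member's, the gap is +2.6 kcal/mol in electronic energy and +2.8 kcal/mol in free energy, a move of 0.2 kcal/mol.

For the 327 pairs counted in this class, which 313 reactions make up, by size, the median move is 12.8 kcal/mol for a barrier and 0.6 kcal/mol for a gap, and eight gaps of ten move by 1.1 kcal/mol or less; the order that is called in electronic energy, in 226 pairs, stands in free energy in 196, is turned round in none and is too close to call in 30; the count holds this pair too.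

With a further pair of the class in view, the gap in free energy is usually found within 1.1 kcal/mol of the gap in electronic energy; a barrier by itself moves by 12.8 kcal/mol in the median, at least twice as far as a gap (0.6 kcal/mol); these numbers leave aside how near the harmonic treatment comes to the truth.

With 0.2 kcal/mol, the move of this pair's gap lies within the 1.1 kcal/mol that eight of ten keep; the order of the two holds, with the phenyl member the lower in electronic energy as in free energy.

How often such an estimate holds was counted on some computed cases of the class; for further cases it may hold less often.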